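Let us start with what the drawing gives us: `O=C1CC[N+:3](=[CH2:2])[N-:9]1.Clc1ccc([C:4]#[CH:5])cc1>>O=C1CC[N:3]2[CH2:2][C:4](c3ccc(Cl)cc3)=[CH:5][N:9]12`. Partner A is `[CH2:2]=[N+:3]1CCC(=O)[N-:9]1`, which bears C2, N3 and N9, and partner B is `[CH:5]#[C:4]c1ccc(Cl)cc1`, which bears C4 and C5. On partner A, C2 is a bare methylene end, carrying two hydrogens and double-bonded to N3. N3 bears the formal plus charge and is bonded directly to N9, which bears the formal minus charge. N9 also sits next to the carbonyl group. The ring of partner A has five members, and two methylene groups complete it. On partner B, C4 bears the para-chlorophenyl group and C5 bears a single hydrogen, and these two carbons share a triple bond.

The step drawn here, read from left to right, is a 1,3-dipolar cycloaddition of an azomethine imine to an alkyne.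

Two bonds form, C2-C4 and N9-C5. C2-N3 drops to a single bond, and C4-C5 goes from a triple to a double bond.

What can be said from the structures alone? The forecaster reasoned that the negatively charged N9 would be the nucleophilic end of partner A. It reasoned that C2 would be the electrophilic end. The forecaster thought that the aryl group would make C4 the more shielded carbon with the smaller orbital coefficient. It expected N9-C5 to be clearly shorter and further along than C2-C4 at the transition state. For the barrier, the forecaster argued that the acyl group on N9 would temper its nucleophilicity. It judged that the electronic gap between the partners would be appreciable. It assumed that the alkyne would pay a distortion penalty for bending at both carbons. Against this it argued that the ring would lock partner A into the reactive geometry.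

Now the saddle point itself. The optimised structure has 2.27 Å for C2-C4 and 2.11 Å for N9-C5 at the transition state. The forecast of 2.38 Å for C2-C4 turned out 0.11 Å too long, which counts as a hit. The forecast of 2.15 Å for N9-C5 turned out 0.04 Å too long, which counts as a hit.

By bond order is meant the Wiberg bond order in the IAO basis, by charge the IAO charge, at B3LYP-D3(BJ)/def2-SVP. The bond order of C2-C4 at the transition state, 0.30, and that of N9-C5, 0.34, are about the same. How far has each of the new bonds come? C2-C4 has made 30% of its change in bond order at the transition state, and N9-C5 has made 30% of its change in bond order. The blind forecast that N9-C5 would be further along than C2-C4 at the transition state does not hold: at the transition state, N9-C5 and C2-C4 are about equally far along. The two old bonds in this structure show a bond order of 1.42 for C2-N3 at the transition state and a bond order of 2.44 for C4-C5.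

Where between the two ends of the path does this structure lie? The saddle point is early, and the path has a single stage. What motion carries the system across? We find a single imaginary frequency of 409i cm-1. Of the stretching of the two forming bonds in the imaginary mode, C2-C4 makes up 64%.

Now we need energies. Unless the sentence names something else, read every energy as electronic energy with zero-point energy at ωB97M-V/def2-TZVP on geometries from B3LYP-D3(BJ)/def2-SVP in the gas phase and every barrier as measured from the separated molecules. What does it cost to bend each partner into shape? The electronic distortion energy of partner A at B3LYP-D3(BJ)/def2-SVP in the gas phase, 11.5 kcal/mol, is larger than that of partner B, 10.4 kcal/mol. Opposite this cost stands an electronic interaction energy of -15.0 kcal/mol between the two distorted partners at the transition state at B3LYP-D3(BJ)/def2-SVP in the gas phase.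

For the climb itself we arrive at a barrier that comes to 11.6 kcal/mol above the separated molecules, in electronic energy with zero-point energy at ωB97M-V/def2-TZVP//B3LYP-D3(BJ)/def2-SVP in the gas phase. The blind forecast of 17.0 kcal/mol for the barrier in electronic energy with zero-point energy above the separated molecules at ωB97M-V/def2-TZVP//B3LYP-D3(BJ)/def2-SVP in the gas phase turned out 5.4 kcal/mol too high.

What does a surrounding medium do to the climb? The barrier, counted from the separated molecules, rises by 4.5 kcal/mol on the way from the gas phase into the SMD (solvation model based on density) continuum model of acetonitrile, at B3LYP-D3(BJ)/def2-SVP, in electronic energy. In the same way, the barrier, counted from the separated molecules, rises by 2.1 kcal/mol on the way from the gas phase into the SMD (solvation model based on density) continuum model of toluene, at B3LYP-D3(BJ)/def2-SVP, in electronic energy.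

And where does the step end? The calculation gives a reaction energy of -54.7 kcal/mol between the separate, relaxed molecules of the two sides, in electronic energy with zero-point energy at ωB97M-V/def2-TZVP//B3LYP-D3(BJ)/def2-SVP in the gas phase.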